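`CC(C)(C)[C:3]#[N+:8][CH2-:4].c1csc([C:2]#[CH:6])c1`

A sceptic trusts a drawing only as far as it goes, so start with what it shows. A tert-butyl group sits on C3 of `CC(C)(C)[C:3]#[N+:8][CH2-:4]`, N8 stands next to C3 and holds the formal positive charge, and C4 is a methylene end with the formal negative charge. In `c1csc([C:2]#[CH:6])c1` a thiophene ring sits on C2, while C6 carries one hydrogen and nothing else. The drawn result is `CC(C)(C)[C:3]1=[N:8][CH2:4][CH:6]=[C:2]1c1cccs1`: a ring of five atoms with the tert-butyl group and the thiophene ring on neighbouring carbons. The tert-butyl group and the thiophene ring appear unchanged on both sides. As drawn, from left to right, this step is a 1,3-dipolar cycloaddition of a nitrile ylide to an alkyne.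

Two bonds form, C3-C2 and C4-C6. C3-C2 joins the carbon with the tert-butyl group to the carbon with the thiophene ring; C4-C6 joins the methylene end to the carbon with the hydrogen. N8 lies between C3 and C4, so those are the two ends that the alkyne has to bridge. C2-C6 and C3-N8 are each drawn triple on the left and double on the right.

How high the path climbs and where the transition state stands are matters for the calculation, and a sceptic wants its terms stated. The setting, unless another is named: electronic energy, B3LYP-D3(BJ)/def2-SVP, the gas phase, with a barrier measured from the complex of the two partners. By bond order is meant the Wiberg bond order in the IAO basis, by charge the IAO charge. The path has a single stage.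

Where does the transition state lie? The transition state comes at 25% of the stretch of the path in which the bonds change. The atoms to look at there are C3, C2, C4 and C6: 25% into the stretch of the path in which the bonds change, the electronic energy at B3LYP-D3(BJ)/def2-SVP in the gas phase stands at 8.3 kcal/mol above the complex of the two partners; C3-C2 is 2.59 Å long (bond order 0.16), C4-C6 is 2.38 Å long (0.24). How far have the bond changes come at that point? Judged by how far the bond changes have come at the transition state, 19% on average (under 40% early, over 60% late), the transition state is early; the per cent of the stretch says where it lies on the way, which is another measure.

What does it cost to get there: how high is the barrier? The calculation gives an 8.3 kcal/mol barrier at B3LYP-D3(BJ)/def2-SVP in the gas phase, in electronic energy, above the complex of the two partners. Beside it stands a 9.9 kcal/mol barrier at ωB97M-V/def2-TZVP//B3LYP-D3(BJ)/def2-SVP in the gas phase, in electronic energy, above the complex of the two partners.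

C2 and C6 came from the alkyne; C3 and C4 came from the other partner. What do C3-C2 and C4-C6 look like on the other side of the transition state? 74% into the stretch of the path in which the bonds change, the electronic energy at B3LYP-D3(BJ)/def2-SVP in the gas phase stands at 37.1 kcal/mol below the complex of the two partners; C3-C2 is 2.08 Å long (bond order 0.69), C4-C6 is 1.61 Å long (0.95). A caution: the point at 74% of that stretch is not the path's end: its energy stands 47.0 kcal/mol above the minimum at the product end of the path. For the whole step the calculation finds a -84.1 kcal/mol reaction energy at B3LYP-D3(BJ)/def2-SVP in the gas phase, in electronic energy, between the minima at the two ends of the path.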